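What barrier and what reaction energy does the step `F[C:3]([CH:6]=[CH2:9])=[CH2:2].C[C:1](C)=[CH:5]C(=O)C(F)(F)F>>C[C:1]1(C)[CH2:2][C:3](F)=[CH:6][CH2:9][C@@H:5]1C(=O)C(F)(F)F` have at each level of theory, and how far does each barrier stand from the barrier at the level used for the geometries?

The ring of atoms in which the bonds change consists, at the saddle point, of six atoms: C1, C2, C3, C6, C9 and C5. As drawn, from left to right, this step is a Diels-Alder reaction. In `[CH2:9]=[CH:6][C:3](=[CH2:2])F`, C2 and C9 are the two methylene ends, C3 bears the fluorine, and C6 stands between C3 and C9. In `C[C:1](C)=[CH:5]C(=O)C(F)(F)F`, C1 bears two methyl groups and C5 bears the trifluoroacetyl group. Two bonds form, C9-C5 and C2-C1. C3-C2, C9-C6 and C5-C1 each drop to a single bond, and C6-C3 rises to a double bond. The product is a six-membered carbon ring with the fluorine on C3, the two methyl groups on C1 and the trifluoroacetyl group on C5. The transition state in the calculation is exo, with the carbonyl of the trifluoroacetyl group s-cis to the reacting C5-C1 double bond.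

The saddle point and the minima on both sides were optimised at B3LYP-D3(BJ)/def2-SVP. Every other level is a single point on those geometries. What barrier does each of those levels give? What reaction energy does each give? How far does each barrier stand from the one at the level of the geometries? To begin, here the level is B3LYP-D3(BJ)/def2-SVP in the gas phase, energies are told in electronic energy and a barrier is measured from the separated molecules, save where something else is named.

For the optimised saddle point, the calculation finds a barrier that comes to 13.2 kcal/mol above the separated molecules, in electronic energy at B3LYP-D3(BJ)/def2-SVP in the gas phase. The first single point gives a barrier that comes to 16.7 kcal/mol above the separated molecules, in electronic energy at M06-2X/6-311+G(d,p)//B3LYP-D3(BJ)/def2-SVP in the gas phase. The second, with another basis set, gives a barrier that comes to 19.0 kcal/mol above the separated molecules, in electronic energy at M06-2X/def2-TZVP//B3LYP-D3(BJ)/def2-SVP in the gas phase. The third single point gives a barrier that comes to 19.8 kcal/mol above the separated molecules, in electronic energy at ωB97M-V/def2-TZVP//B3LYP-D3(BJ)/def2-SVP in the gas phase. The fourth gives a barrier that comes to 20.6 kcal/mol above the separated molecules, in electronic energy at ωB97X-D/def2-TZVP//B3LYP-D3(BJ)/def2-SVP in the gas phase.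

What energy lies between the two sides of the drawn reaction? The optimised structures have a reaction energy of -39.7 kcal/mol between the separate, relaxed molecules of the two sides, in electronic energy at B3LYP-D3(BJ)/def2-SVP in the gas phase. The first single point gives a reaction energy of -42.9 kcal/mol between the separate, relaxed molecules of the two sides, in electronic energy at M06-2X/6-311+G(d,p)//B3LYP-D3(BJ)/def2-SVP in the gas phase. The second gives a reaction energy of -40.2 kcal/mol between the separate, relaxed molecules of the two sides, in electronic energy at M06-2X/def2-TZVP//B3LYP-D3(BJ)/def2-SVP in the gas phase. The third gives a reaction energy of -42.4 kcal/mol between the separate, relaxed molecules of the two sides, in electronic energy at ωB97M-V/def2-TZVP//B3LYP-D3(BJ)/def2-SVP in the gas phase. The fourth gives a reaction energy of -41.1 kcal/mol between the separate, relaxed molecules of the two sides, in electronic energy at ωB97X-D/def2-TZVP//B3LYP-D3(BJ)/def2-SVP in the gas phase.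

The shifts of the barrier remain, taken in the same order of levels. For the first single point, set against B3LYP-D3(BJ)/def2-SVP, M06-2X/6-311+G(d,p)//B3LYP-D3(BJ)/def2-SVP raises the barrier, counted from the separated molecules, by 3.5 kcal/mol; both barriers are in electronic energy in the gas phase. For the second, set against B3LYP-D3(BJ)/def2-SVP, M06-2X/def2-TZVP//B3LYP-D3(BJ)/def2-SVP raises the barrier, counted from the separated molecules, by 5.8 kcal/mol; both barriers are in electronic energy in the gas phase. For the third, set against B3LYP-D3(BJ)/def2-SVP, ωB97M-V/def2-TZVP//B3LYP-D3(BJ)/def2-SVP raises the barrier, counted from the separated molecules, by 6.6 kcal/mol; both barriers are in electronic energy in the gas phase. For the fourth, set against B3LYP-D3(BJ)/def2-SVP, ωB97X-D/def2-TZVP//B3LYP-D3(BJ)/def2-SVP raises the barrier, counted from the separated molecules, by 7.4 kcal/mol; both barriers are in electronic energy in the gas phase.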